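`C[C:7]#[N+:6][N-:4]c1ccccc1.CS[C:8]#[CH:1]`

Which atoms of the two reactants become bonded in this step, and what stands on each side of it?

As drawn, a methyl group sits on C7 and a phenyl ring on N4 of the nitrile imine `C[C:7]#[N+:6][N-:4]c1ccccc1`, with N6 between them bearing the formal positive charge and N4 the formal negative one. In the alkyne `[CH:1]#[C:8]SC`, a methylthio group sits on C8 through its sulfur, and C1 is the terminal carbon, carrying one hydrogen. The step as drawn is `C[C:7]#[N+:6][N-:4]c1ccccc1.CS[C:8]#[CH:1]>>CS[c:8]1[n:4](-c2ccccc2)[n:6][c:7](C)[cH:1]1`. The step drawn here, read from left to right, is a 1,3-dipolar cycloaddition of a nitrile imine to an alkyne.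

The product `CS[c:8]1[cH:1][c:7](C)[n:6][n:4]1-c1ccccc1` is a neutral pyrazole, and its ring has five atoms. Two bonds form: C7-C1 joins the methyl-bearing carbon of the nitrile imine to the terminal alkyne carbon, and N4-C8 joins the phenyl-bearing nitrogen to the carbon with the methylthio group. No bond between two atoms is gone on the product side. C7-N6 and C1-C8 are drawn as triple bonds on the reactant side and as ring bonds on the product side. The formal charges of the nitrile imine have no counterpart in the product.

By reaction energy is meant the difference between the separate, relaxed molecules of the two sides; all energies are electronic energies in the gas phase; the geometries come from B3LYP-D3(BJ)/def2-SVP and stay the same at both levels. At B3LYP-D3(BJ)/def2-SVP this step's reaction energy is -105.5 kcal/mol; at B3LYP-D3(BJ)/def2-TZVP it is -97.8 kcal/mol, a shift of +7.7 kcal/mol. Within the class, over 384 counted steps, the same change of level shifts the reaction energy by +8.7 kcal/mol in the median, by +7.9 kcal/mol to +10.2 kcal/mol in eight of ten; this step, one of those counted, lies under that span. As to a further step of the class, add 8.7 kcal/mol to the value at B3LYP-D3(BJ)/def2-SVP, and the result estimates its reaction energy at B3LYP-D3(BJ)/def2-TZVP; the margin is 1.5 kcal/mol, as far as that span reaches from the median; such a margin covers the move from one level to the other and says nothing of the error left at the second. This step by the rule: -105.5 kcal/mol plus 8.7 kcal/mol comes to -96.8 kcal/mol; the value computed at B3LYP-D3(BJ)/def2-TZVP is -97.8 kcal/mol; 1.0 kcal/mol apart, inside the margin; a step beyond the span's end nearer the median can still lie inside the margin, which is the span's longer side.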